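Read as drawn, `CC(=O)OC[C:8]1=[C:4](C#N)[C@@H:5]2O[C@H:9]1[CH:6]=[CH:7]2` is an oxygen-bridged bicycle. A single oxygen atom links the bridgehead carbons C5 and C9, and each bridgehead is tied to two further carbons: C5 to C4 and C7, C9 to C8 and C6. C4 and C8 share one drawn double bond, with the cyano group on C4 and the acetoxymethyl group on C8. C6 and C7 share the other double bond and carry hydrogen alone.

Two ways of falling apart can be read from this drawing, each breaking two bonds at the bridgeheads. In one, `CC(=O)OC[C:8]1=[C:4](C#N)[C@@H:5]2O[C@H:9]1[CH:6]=[CH:7]2>>CC(=O)OC[C:8]#[C:4]C#N.o1[cH:5][cH:7][cH:6][cH:9]1`, C5-C4 and C9-C8 break, the bridge with both substituents leaves as `CC(=O)OCC#CC#N`, and `c1ccoc1` remains. In the other, `CC(=O)OC[C:8]1=[C:4](C#N)[C@@H:5]2O[C@H:9]1[CH:6]=[CH:7]2>>CC(=O)OC[c:8]1[c:4](C#N)[cH:5]o[cH:9]1.[CH:7]#[CH:6]`, C5-C7 and C9-C6 break, the bare bridge leaves as `[CH:7]#[CH:6]`, and the ring with its substituents remains as `CC(=O)OC[c:8]1[cH:9]o[cH:5][c:4]1C#N`. On the substituted-bridge side C8-C4 rises to a triple bond, and on the bare-bridge side C6-C7 rises to a triple bond.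

The forecaster reasoned that the departing alkyne with its cyano group would be a strong acceptor and that plain furan would be a reasonably good donor. It reasoned that the cyano group should also spread the partial character building on C4. The forecaster argued that the bare bridge would have nothing to stabilise such character on C6 and C7, and that a furan bearing the cyano group would be a poorer donor. The forecaster expected that the path losing the substituted bridge would have the lower barrier, and it guessed a figure for the gap between the two.

What follows is electronic energy at ωB97M-V/def2-TZVP on geometries from B3LYP-D3(BJ)/def2-SVP in the gas phase wherever nothing else is named, with each barrier counted from the reactant at its lowest located minimum. On the ordering of the two barriers, the blind forecast that the loss of more substituted bridge path would have the lower barrier holds: the barrier in electronic energy above the reactant at its lowest located minimum at ωB97M-V/def2-TZVP//B3LYP-D3(BJ)/def2-SVP in the gas phase on the loss of less substituted bridge path, 43.3 kcal/mol, is higher than that on the loss of more substituted bridge path, 41.1 kcal/mol. The blind forecast of 5.0 kcal/mol for the gap by which the loss of more substituted bridge path would lie below the other, both barriers taken in electronic energy above the reactant at its lowest located minimum at ωB97M-V/def2-TZVP//B3LYP-D3(BJ)/def2-SVP in the gas phase, came out 2.8 kcal/mol too large.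

The bond lengths come next, beginning where C5-C4 and C9-C8 stretch. The calculation has 2.42 Å for C5-C4 and 1.95 Å for C9-C8 at the transition state of the loss of more substituted bridge path. By bond order is meant the Wiberg bond order in the IAO basis, at B3LYP-D3(BJ)/def2-SVP. On that measure, C5-C4 has made 72% of its change in bond order at the transition state of the loss of more substituted bridge path, and C9-C8 has made 49% of its change in bond order. Put as a single statement on this saddle point, at the transition state of the loss of more substituted bridge path, C9-C8 is less advanced than C5-C4.

Turning to the path that breaks C5-C7 and C9-C6, the optimised structure has 2.07 Å for C5-C7 and 2.24 Å for C9-C6 at the transition state of the loss of less substituted bridge path. On the same measure, C5-C7 has made 56% of its change in bond order, and C9-C6 has made 65% of its change in bond order. Where do the two saddle points sit between reactant and products? The transition state is late in both paths.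

Set side by side, the barrier in electronic energy above the reactant at its lowest located minimum at ωB97M-V/def2-TZVP//B3LYP-D3(BJ)/def2-SVP in the gas phase of the loss of less substituted bridge path lies 2.2 kcal/mol above that of the loss of more substituted bridge path. The loss of more substituted bridge path is favoured over the loss of less substituted bridge path, of the paths computed. The separated products offer another comparison, and here the reaction energy in electronic energy between the separate, relaxed molecules of the two sides at ωB97M-V/def2-TZVP//B3LYP-D3(BJ)/def2-SVP in the gas phase on the loss of less substituted bridge path, 18.4 kcal/mol, is lower than that on the loss of more substituted bridge path, 21.1 kcal/mol. Last come the barriers on the level of the geometries: the barrier in electronic energy above the reactant at its lowest located minimum at B3LYP-D3(BJ)/def2-SVP in the gas phase on the loss of more substituted bridge path, 32.8 kcal/mol, is lower than that on the loss of less substituted bridge path, 38.3 kcal/mol.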